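`CCS[C@H]1C[C@@H:3]2[C:5](=O)[O:2][C@H:7]1[CH:9]=[CH:1]2`

C3-C5 and C7-O2: these are the two bonds that you have to break in `CCS[C@H]1C[C@@H:3]2[C:5](=O)[O:2][C@H:7]1[CH:9]=[CH:1]2>>O=[C:5]=[O:2].CCS[C@H]1C[CH:3]=[CH:1][CH:9]=[CH:7]1`, and no two atoms that start apart have to be joined. The step drawn here, read from left to right, is a retro-Diels-Alder loss of carbon dioxide from the bicyclic adduct of a 2-pyrone and an alkene. What does the reactant look like? You find two bridgehead carbons, C3 and C7, each with one hydrogen, and three bridges of two atoms run between them. One bridge is the ester group: C5 carries the carbonyl oxygen and is bonded to C3, while O2 is bonded to C7. The second bridge is the double bond between C1 and C9, with C1 on C3 and C9 on C7. The third has a methylene group on C3 and, on C7, a carbon bearing the ethylthio group. What is new on the product side? In carbon dioxide, O2-C5 rises to a double bond. In the six-membered ring, C3-C1 and C9-C7 each rise to a double bond and C1-C9 drops to a single bond, which gives a diene running from C3 to C7. Measured from the reactant at its lowest located minimum, the two barriers share one level, B3LYP-D3(BJ)/def2-SVP in the gas phase, which also gave geometries and harmonic frequencies; in this class one molecule passes through the saddle point. Vibrations keep half a quantum each even at absolute zero: the zero-point energy; its change on the way to the saddle point goes into the barrier. For this step the calculation gives 29.9 kcal/mol in electronic energy and 27.5 kcal/mol with zero-point energy: its correction is -2.4 kcal/mol. Over 413 counted steps of the class: a median correction of -2.6 kcal/mol, -2.7 kcal/mol to -2.4 kcal/mol for four in five; this step's correction lies at the upper end of that range. For a further step of the class: its electronic barrier less 2.6 kcal/mol, margin 0.2 kcal/mol: enough in at least four of five counted steps. For this step the median correction gives 27.3 kcal/mol, the computed barrier 27.5 kcal/mol: a gap of 0.2 kcal/mol, inside the margin. B3LYP-D3(BJ)/def2-SVP puts this step's electronic barrier too low: on the same geometries ωB97M-V/def2-TZVP gives 37.6 kcal/mol.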